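The forecaster could see the drawn structures, the bonds that change, the level of theory and the medium, and it could see no number of the calculation. The reaction before it was `CC(=O)[N-:3][N+:7](C)=[CH2:2].N#Cc1cccc([C:6]#[CH:5])c1>>CC(=O)[N:3]1[N:7](C)[CH2:2][CH:5]=[C:6]1c1cccc(C#N)c1`.

As drawn, from left to right, this step is a 1,3-dipolar cycloaddition of an azomethine imine to an alkyne. Partner A is `[CH2:2]=[N+:7](C)[N-:3]C(C)=O`, which bears C2, N3 and N7, and partner B is `[CH:5]#[C:6]c1cccc(C#N)c1`, which bears C5 and C6. In partner A, C2 is a methylene carbon doubly bonded to N7, which carries a methyl group and the formal positive charge. N3 carries the formal negative charge and an acetyl group. In partner B, C5 is the terminal alkyne carbon and C6 bears the aryl ring, on which the cyano group stands meta to the alkyne. Two bonds form, C2-C5 and N3-C6. C2-N7 drops to a single bond, and the triple bond C5-C6 becomes a double bond. The product is a five-membered ring with two adjacent nitrogens.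

The forecaster reasoned that the acetyl group on N3 would draw the negative charge of the dipole into its carbonyl and leave N3 a reluctant nucleophile. It thought that C6 would be the harder carbon to reach because it bears the aryl ring. The forecaster pictured the unsubstituted methylene C2 as the most electrophilic point of the dipole and the bare terminal carbon C5 as the most accessible alkyne carbon. It reasoned that the meta cyano group would pull density out of the arene and leave C5 the carbon best suited to begin bonding. It concluded that C2-C5 should be clearly shorter than N3-C6 at the transition state. The forecaster argued that acyl stabilisation would make this dipole less reactive than simple azomethine imines. It judged that the alkyne would be only mildly activated by the remote cyano group. The forecaster reasoned that forming two sigma bonds would be strongly exothermic, and it concluded that the transition state should sit early on the path.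

The calculation takes these questions one at a time, and the geometry comes first. The optimised structure has a C2-C5 distance of 2.14 Å at the transition state, and the forecast of 2.20 Å for C2-C5 proved 0.06 Å too long, which counts as a hit. At the alkyne's other carbon, the calculation finds an N3-C6 distance of 2.56 Å. The forecast of 2.55 Å for N3-C6 proved 0.01 Å too short, which counts as a hit. The ring closes on a C2-C5 distance of 1.51 Å at the product end of the path and an N3-C6 distance of 1.42 Å.

Distances alone leave open how far each bond has travelled. By bond order is meant the Wiberg bond order in the IAO basis, at B3LYP-D3(BJ)/def2-SVP. The computed structure carries a C2-C5 bond order of 0.34 at the transition state and an N3-C6 bond order of 0.16. Among the bonds already present in the partners, it carries a C2-N7 bond order of 1.41 and a C5-C6 bond order of 2.51. C2-C5 has covered 34% of the way to its product bond order, and N3-C6 has covered 15% of the way to its product bond order. On average the two forming bonds stand at 24% of their change in bond order. As to the position of the saddle point on the path, the blind forecast that the transition state would be early holds: the transition state is early.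

Energies are the remaining question. For what comes next, unless something else is named, an energy here is an electronic energy at ωB97M-V/def2-TZVP on geometries from B3LYP-D3(BJ)/def2-SVP in the gas phase and a barrier is counted from the complex of the two partners. Among the frontier orbitals, the calculation has the HOMO of partner A at -6.0 eV at B3LYP-D3(BJ)/def2-SVP and the LUMO of partner B at -1.9 eV at B3LYP-D3(BJ)/def2-SVP. The gap from the HOMO of partner B to the LUMO of partner A at B3LYP-D3(BJ)/def2-SVP, 5.4 eV, is larger than the gap from the HOMO of partner A to the LUMO of partner B at B3LYP-D3(BJ)/def2-SVP, 4.1 eV. The cost of bringing the partners into shape comes next: the electronic distortion energy of partner A at B3LYP-D3(BJ)/def2-SVP in the gas phase, 11.8 kcal/mol, is larger than that of partner B, 7.7 kcal/mol. Against it stands an electronic interaction energy of -14.2 kcal/mol between the two distorted partners at the transition state at B3LYP-D3(BJ)/def2-SVP in the gas phase. Across the step as a whole the calculation yields a reaction energy that comes to -57.6 kcal/mol in electronic energy between the minima at the two ends of the path at ωB97M-V/def2-TZVP//B3LYP-D3(BJ)/def2-SVP in the gas phase. A first figure for the climb is a barrier of 5.4 kcal/mol in electronic energy above the separated molecules at B3LYP-D3(BJ)/def2-SVP in the gas phase. The figure for the climb that the question turns on is a barrier of 12.6 kcal/mol in electronic energy above the complex of the two partners at ωB97M-V/def2-TZVP//B3LYP-D3(BJ)/def2-SVP in the gas phase. The blind forecast of 20.0 kcal/mol for the barrier in electronic energy above the complex of the two partners at ωB97M-V/def2-TZVP//B3LYP-D3(BJ)/def2-SVP in the gas phase proved 7.4 kcal/mol too high.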